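`Cc1cccc([C:6]#[N+:3][S-:8])c1.CO[C:4]#[CH:1]`

The question is what number the barrier of this step takes, and how that number shifts with the level of theory and the medium.

In the first molecule, a methyl-substituted aryl ring sits on C6. C6 is bonded to N3, which is drawn with a positive formal charge, and N3 is bonded to the terminal S8, which is drawn with a negative one. In the second molecule, a methoxy group sits on C4, and the neighbouring C1 carries one hydrogen. The step as drawn is `Cc1cccc([C:6]#[N+:3][S-:8])c1.CO[C:4]#[CH:1]>>CO[c:4]1[c:6](-c2cccc(C)c2)[n:3][s:8][cH:1]1`. C6-C4 forms and S8-C1 forms, and the product is drawn with a five-membered ring.

The step drawn here, read from left to right, is a 1,3-dipolar cycloaddition of a nitrile sulfide to an alkyne.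

The forecaster judged that a weak sulfur-nitrogen linkage would make the dipole high in energy and an eager partner. The methoxy group should push electron density onto C1. The forecaster mistakenly thought that pairing S8 with C1 should then be electronically sensible, but in a nitrile sulfide the sulfur is the nucleophilic end, not the electrophilic one. The forecaster reasoned that the step would trade two pi bonds for two sigma bonds and the stabilisation of the new ring. The forecaster concluded that so unstable a dipole would make the step strongly downhill.

To put numbers on these questions, energies are given in electronic energy at ωB97M-V/def2-TZVP//B3LYP-D3(BJ)/def2-SVP in the gas phase, unless something else is named, and a barrier is counted from the separated molecules. The calculation finds a 12.7 kcal/mol barrier in electronic energy above the separated molecules at ωB97M-V/def2-TZVP//B3LYP-D3(BJ)/def2-SVP in the gas phase. Concerning this climb, the blind forecast of 11.0 kcal/mol for the barrier in electronic energy above the separated molecules at ωB97M-V/def2-TZVP//B3LYP-D3(BJ)/def2-SVP in the gas phase lies 1.7 kcal/mol under the calculated value and counts as a hit.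

The same saddle point carries other numbers once the method changes on fixed structures. On the geometries optimised at B3LYP-D3(BJ)/def2-SVP, the saddle point's and those of the minima on both sides, the barrier in electronic energy above the separated molecules in the gas phase comes to 8.5 kcal/mol at B3LYP-D3(BJ)/def2-SVP, 13.8 kcal/mol at M06-2X/6-311+G(d,p), 12.3 kcal/mol at ωB97X-D/def2-SVP, 15.3 kcal/mol at ωB97X-D/def2-TZVP and 12.7 kcal/mol at ωB97M-V/def2-TZVP. Each of three of these methods can be set directly against the method of the geometry. Going from B3LYP-D3(BJ)/def2-SVP to ωB97X-D/def2-SVP//B3LYP-D3(BJ)/def2-SVP, in electronic energy in the gas phase, raises the barrier, counted from the separated molecules, by 3.8 kcal/mol. Next, going from B3LYP-D3(BJ)/def2-SVP to ωB97X-D/def2-TZVP//B3LYP-D3(BJ)/def2-SVP, in electronic energy in the gas phase, raises the barrier, counted from the separated molecules, by 6.8 kcal/mol. Then, going from B3LYP-D3(BJ)/def2-SVP to M06-2X/6-311+G(d,p)//B3LYP-D3(BJ)/def2-SVP, in electronic energy in the gas phase, raises the barrier, counted from the separated molecules, by 5.3 kcal/mol.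

Last comes the medium, with two continuum models for each of two solvents. Going from the gas phase to a conductor-like polarizable continuum model of acetonitrile at B3LYP-D3(BJ)/def2-SVP, in electronic energy, raises the barrier, counted from the separated molecules, by 3.2 kcal/mol. With the second model of that solvent, going from the gas phase to the SMD (solvation model based on density) continuum model of acetonitrile at B3LYP-D3(BJ)/def2-SVP, in electronic energy, raises the barrier, counted from the separated molecules, by 3.2 kcal/mol. Turning to the other solvent, going from the gas phase to a conductor-like polarizable continuum model of toluene at B3LYP-D3(BJ)/def2-SVP, in electronic energy, raises the barrier, counted from the separated molecules, by 1.7 kcal/mol. Finally, going from the gas phase to the SMD (solvation model based on density) continuum model of toluene at B3LYP-D3(BJ)/def2-SVP, in electronic energy, raises the barrier, counted from the separated molecules, by 2.3 kcal/mol.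

The climb leads on to the ring product. The step has a reaction energy in electronic energy between the separate, relaxed molecules of the two sides at ωB97M-V/def2-TZVP//B3LYP-D3(BJ)/def2-SVP in the gas phase that comes to -91.5 kcal/mol. The blind forecast of -66.0 kcal/mol for the reaction energy in electronic energy between the separate, relaxed molecules of the two sides at ωB97M-V/def2-TZVP//B3LYP-D3(BJ)/def2-SVP in the gas phase lies 25.5 kcal/mol over the calculated value. The path has a reaction energy in electronic energy between the minima at the two ends of the path at ωB97M-V/def2-TZVP//B3LYP-D3(BJ)/def2-SVP in the gas phase that comes to -84.4 kcal/mol. The calculation also gives a reaction energy in electronic energy between the minima at the two ends of the path at B3LYP-D3(BJ)/def2-SVP in the gas phase that comes to -76.6 kcal/mol.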